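What has to be made and broken in `CC(=O)N(C)[CH2:3][C:9](=O)[N:7]=[N+:1]=[N-:5]>>CC(=O)N(C)[CH2:3][N:7]=[C:9]=O.[N:1]#[N:5]`, and what does this one step tell me about others of its class?

Let us start with the bonds. C3-N7 is new on the product side, and C3-C9 and N7-N1 are gone. As drawn, from left to right, this step is a Curtius rearrangement.

Now take the molecules one at a time. The reactant is an acyl azide. C9 is a carbonyl carbon, double-bonded to its oxygen, and it holds both C3 and the azide chain of N7, N1 and N5. In that chain, N7 is double-bonded to N1, N1 carries the formal positive charge and is double-bonded to N5, and N5 carries the formal negative charge. C3 is a methylene carbon joined to an amide nitrogen, and this nitrogen also bears a methyl group and an acetyl group.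

Two molecules stand on the product side. One is an isocyanate, in which C3 has passed from C9 to N7. C9-N7 rises to a double bond, and C9 has N7 and its oxygen as its two neighbours. The other is dinitrogen, made of N1 and N5 alone, with N1-N5 drawn as a triple bond.

A reaction energy is the difference between the separate, relaxed molecules of the two sides; all energies are electronic energies in the gas phase; the geometries come from B3LYP-D3(BJ)/def2-SVP and stay the same at both levels. This step's reaction energy reads -44.5 kcal/mol at B3LYP-D3(BJ)/def2-SVP and -53.9 kcal/mol at ωB97M-V/def2-TZVP, a shift of -9.4 kcal/mol. Within the class, over 224 counted steps, the same change of level shifts the reaction energy by -9.1 kcal/mol in the median, by -9.6 kcal/mol to -8.6 kcal/mol in eight of ten; among those counted, this step lies inside that span. For a further step of this class, take 9.1 kcal/mol off its reaction energy at B3LYP-D3(BJ)/def2-SVP to estimate the one at ωB97M-V/def2-TZVP, usually to within 0.5 kcal/mol (how far that span reaches from its median); the margin tells how well the one level can stand in for the other in this class, not how accurate either is. This step by the rule: -44.5 kcal/mol less 9.1 kcal/mol comes to -53.6 kcal/mol; the value computed at ωB97M-V/def2-TZVP is -53.9 kcal/mol; the two values lie 0.3 kcal/mol apart, inside the margin.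

How often such an estimate holds was counted on some computed cases of the class; for further cases it may hold less often.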